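A: Start with the ring of `COC[C:7]1=[CH:8][C:1](=O)[C:2]1(C)C`. It has four atoms. C1 is the carbonyl carbon, C2 beside it carries two methyl groups, C7 carries the methoxymethyl group and C8 carries one hydrogen.

B: And the step as drawn?

A: It is `COC[C:7]1=[CH:8][C:1](=O)[C:2]1(C)C>>COC[C:7]([CH:8]=[C:1]=O)=[C:2](C)C`. C1-C2 breaks and the ring opens. C1-C8 rises to a double bond, C7-C2 rises to a double bond, and C8-C7 drops to a single bond. On the right, C1 holds double bonds to its oxygen and to C8, and C2, with its two methyl groups, is doubly bound to C7, which carries the methoxymethyl group.

As drawn, from left to right, this step is an electrocyclic ring opening of a cyclobutenone to a vinylketene.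

B: Where was the geometry found?

A: The saddle point and the minima on both sides were optimised at B3LYP-D3(BJ)/def2-SVP in gas phase. Every other level here is a single point on those geometries.

B: What is open, then? How high is the saddle point above the ring, where does the product lie against the reactant, and how far does each number differ from level to level?

A: Unless something else is named, an energy here is an electronic energy at B3LYP-D3(BJ)/def2-SVP in the gas phase and a barrier is counted from the reactant at its lowest located minimum. The step has a barrier that comes to 29.2 kcal/mol in electronic energy above the reactant at its lowest located minimum at B3LYP-D3(BJ)/def2-SVP in the gas phase. Its two ends are separated by a reaction energy that comes to -1.6 kcal/mol in electronic energy between the reactant and the product, each at its lowest located minimum at B3LYP-D3(BJ)/def2-SVP in the gas phase.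

B: Next, B3LYP-D3(BJ)/6-31G(d)?

A: The single point there yields a barrier that comes to 29.2 kcal/mol in electronic energy above the reactant at its lowest located minimum at B3LYP-D3(BJ)/6-31G(d)//B3LYP-D3(BJ)/def2-SVP in the gas phase. For the two ends it yields a reaction energy that comes to -0.9 kcal/mol in electronic energy between the reactant and the product, each at its lowest located minimum at B3LYP-D3(BJ)/6-31G(d)//B3LYP-D3(BJ)/def2-SVP in the gas phase. Going from B3LYP-D3(BJ)/def2-SVP to B3LYP-D3(BJ)/6-31G(d)//B3LYP-D3(BJ)/def2-SVP, in electronic energy in the gas phase, moves the barrier, counted from the reactant at its lowest located minimum, by 0.0 kcal/mol: the two values count as about the same.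

B: Now PBE0-D3(BJ)/def2-TZVP.

A: On the same structures the step has a barrier that comes to 31.0 kcal/mol in electronic energy above the reactant at its lowest located minimum at PBE0-D3(BJ)/def2-TZVP//B3LYP-D3(BJ)/def2-SVP in the gas phase. Its ends stand at a reaction energy that comes to 1.0 kcal/mol in electronic energy between the reactant and the product, each at its lowest located minimum at PBE0-D3(BJ)/def2-TZVP//B3LYP-D3(BJ)/def2-SVP in the gas phase. Going from B3LYP-D3(BJ)/def2-SVP to PBE0-D3(BJ)/def2-TZVP//B3LYP-D3(BJ)/def2-SVP, in electronic energy in the gas phase, raises the barrier, counted from the reactant at its lowest located minimum, by 1.8 kcal/mol.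

B: And M06-2X/6-31G(d)?

A: Here the step comes with a barrier that comes to 33.1 kcal/mol in electronic energy above the reactant at its lowest located minimum at M06-2X/6-31G(d)//B3LYP-D3(BJ)/def2-SVP in the gas phase. Between its ends lies a reaction energy that comes to 0.5 kcal/mol in electronic energy between the reactant and the product, each at its lowest located minimum at M06-2X/6-31G(d)//B3LYP-D3(BJ)/def2-SVP in the gas phase. Going from B3LYP-D3(BJ)/def2-SVP to M06-2X/6-31G(d)//B3LYP-D3(BJ)/def2-SVP, in electronic energy in the gas phase, raises the barrier, counted from the reactant at its lowest located minimum, by 3.9 kcal/mol.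

B: That leaves two levels. What does ωB97X-D/def2-SVP give?

A: The step has a barrier that comes to 34.8 kcal/mol in electronic energy above the reactant at its lowest located minimum at ωB97X-D/def2-SVP//B3LYP-D3(BJ)/def2-SVP in the gas phase. Its ends are separated by a reaction energy that comes to 3.6 kcal/mol in electronic energy between the reactant and the product, each at its lowest located minimum at ωB97X-D/def2-SVP//B3LYP-D3(BJ)/def2-SVP in the gas phase. Going from B3LYP-D3(BJ)/def2-SVP to ωB97X-D/def2-SVP//B3LYP-D3(BJ)/def2-SVP, in electronic energy in the gas phase, raises the barrier, counted from the reactant at its lowest located minimum, by 5.6 kcal/mol.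

B: And the last one, ωB97X-D/6-311+G(d,p)?

A: The single point there yields a barrier that comes to 34.3 kcal/mol in electronic energy above the reactant at its lowest located minimum at ωB97X-D/6-311+G(d,p)//B3LYP-D3(BJ)/def2-SVP in the gas phase. For the two ends it yields a reaction energy that comes to 2.7 kcal/mol in electronic energy between the reactant and the product, each at its lowest located minimum at ωB97X-D/6-311+G(d,p)//B3LYP-D3(BJ)/def2-SVP in the gas phase. Going from B3LYP-D3(BJ)/def2-SVP to ωB97X-D/6-311+G(d,p)//B3LYP-D3(BJ)/def2-SVP, in electronic energy in the gas phase, raises the barrier, counted from the reactant at its lowest located minimum, by 5.1 kcal/mol.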